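`C[C:4]#[CH:7].Brc1ccc([S:9][OH:3])cc1`

A methyl group sits on C4 of propyne, `C[C:4]#[CH:7]`, and C7, the other carbon of the triple bond, carries a single hydrogen. In the sulfenic acid `Brc1ccc([S:9][OH:3])cc1`, S9 bears a para-bromophenyl ring and the hydroxyl group made up of O3 and H3. The product as drawn is `C[C:4](=[CH2:7])[S@@:9](c1ccc(Br)cc1)=[O:3]`. As drawn, from left to right, this step is a syn addition of a sulfenic acid to an alkyne over five centres, giving the vinyl sulfoxide.

On the product side the C4-S9 bond is new, which puts the sulfur on the carbon that bears the methyl group. H3 passes from O3 to C7: the O3-H3 bond is gone and the C7-H3 bond is new, and C7 ends as a methylene end with two hydrogens. The C7-C4 link, a triple bond in propyne, is drawn as a double bond in the product. The sulfur-oxygen link, single in the acid, is drawn double in the sulfoxide, and O3 is bonded to sulfur alone. Around S9 stand the aryl ring, C4 and O3, and the drawing gives this sulfur one defined configuration.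

A reaction energy is the difference between the separate, relaxed molecules of the two sides; one set of geometries, optimised at B3LYP-D3(BJ)/def2-SVP, serves both levels; the comparison is of electronic energies in the gas phase. From B3LYP/def2-SVP to B3LYP-D3(BJ)/def2-SVP this step's reaction energy goes from -17.0 kcal/mol to -24.6 kcal/mol, a shift of -7.6 kcal/mol. For this class (339 counted steps), the shift has a median of -6.9 kcal/mol, eight of ten from -9.5 kcal/mol to -5.3 kcal/mol; this step, one of those counted, lies inside that span. With a further step of this class in hand, take 6.9 kcal/mol off the value at B3LYP/def2-SVP, and the result estimates that step's reaction energy at B3LYP-D3(BJ)/def2-SVP, give or take 2.6 kcal/mol, that span's farthest reach from its median; what the margin covers is the shift's spread among the counted steps, not the error of either level. This step by the rule: -17.0 kcal/mol less 6.9 kcal/mol comes to -23.9 kcal/mol; the value computed at B3LYP-D3(BJ)/def2-SVP is -24.6 kcal/mol; the two values lie 0.7 kcal/mol apart, inside the margin; without the median shift the two values lie 7.6 kcal/mol apart.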